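`CC(C)[C@H:1]1[CH2:6][CH:4]=[N:7]1>>CC(C)/[CH:1]=[N:7]/[CH:4]=[CH2:6]`

`Fc1ccc([C@@H:1]2[CH2:6][CH:4]=[N:7]2)cc1>>Fc1ccc(/[CH:1]=[N:7]/[CH:4]=[CH2:6])cc1`

As drawn, from left to right, either reaction is a four-electron ring opening of a 1-azetine.

Both the isopropyl member and the 4-fluorophenyl member start from the same core: a four-membered ring of three carbons and one nitrogen, with one carbon-nitrogen double bond inside it. Going round the ring, C1 is a stereocentre bearing one hydrogen, C6 is a methylene carbon, C4 is a carbon bearing one hydrogen, and N7 is the nitrogen, joined by its double bond to C4 and by a single bond to C1. The bond changes are the same in both reactions. C6-C1 breaks, and no new bond forms between atoms that were apart. C6-C4 rises to a double bond, N7-C1 rises to a double bond, and C4-N7 drops to a single bond. The one group that differs stands on C1, an atom of the breaking bond: an isopropyl group joined through its central carbon in the isopropyl member, and a phenyl ring carrying fluorine para to C1 in the 4-fluorophenyl member. Each product is an open chain running C1, N7, C4, C6, an imine with a vinyl unit on nitrogen and the varied group still on C1.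

The two barriers have one kind of zero: the reactant at its lowest located minimum; each structure is optimised at B3LYP-D3(BJ)/def2-SVP, and the harmonic frequencies are computed on it at the same level; which barrier is the lower is said only for gaps over 1.0 kcal/mol; the level B3LYP-D3(BJ)/def2-SVP and the gas phase hold for every barrier here; the free energies are for 298.15 K, each molecule taken as an ideal gas at 1 atm.

The barriers in electronic energy are 31.7 kcal/mol for the isopropyl member and 25.5 kcal/mol for the 4-fluorophenyl member: the two lie 6.2 kcal/mol apart, and the 4-fluorophenyl member has the lower barrier.

In free energy the calculation gives 29.6 kcal/mol for the isopropyl member and 24.5 kcal/mol for the 4-fluorophenyl member; between the two lies a gap of 5.1 kcal/mol, the 4-fluorophenyl member being the lower.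

Between electronic energy and free energy the two barriers move by -2.1 kcal/mol (the isopropyl member) and -1.0 kcal/mol (the 4-fluorophenyl member); taken as the 4-fluorophenyl member's barrier less the isopropyl member's, the gap is -6.2 kcal/mol in electronic energy and -5.1 kcal/mol in free energy, a move of 1.1 kcal/mol.

Among 399 counted pairs that 336 reactions of the class form, the sizes of the moves have these medians: 1.6 kcal/mol for a barrier, 0.3 kcal/mol for a gap; for eight of ten gaps the move is 0.7 kcal/mol or less; where the gap is called in electronic energy, in 266 pairs, the order holds in free energy in 251, turns in none and is too close to call in 15; this pair is one of those counted.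

When a further pair of the class is taken up, the gap in electronic energy stands for the gap in free energy, give or take 0.7 kcal/mol in eight cases of ten; against a gap's 0.3 kcal/mol, a barrier's own median move is 1.6 kcal/mol: twice as much or more; the 0.7 kcal/mol comes from the spread of the gaps' moves and holds nothing of the error of the harmonic treatment.

For this pair the gap's move is 1.1 kcal/mol: beyond the 0.7 kcal/mol of eight in ten; the 4-fluorophenyl member has the lower barrier in electronic energy and in free energy alike: the order holds.

How often such an estimate holds was counted on some computed cases of the class; for further cases it may hold less often.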